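Two molecules go on our board: partner A is `[O-:1][N+:6]#[C:8]C1CC1`, which bears O1, N6 and C8, and partner B is `C[C:5](C)=[N:9]CC#N`, which bears C5 and N9. Before we read off any energy, unless the sentence names something else, read every energy as free energy (harmonic, 1 atm) at PBE0-D3(BJ)/def2-TZVP on geometries from B3LYP-D3(BJ)/def2-SVP in the gas phase and every barrier as measured from the complex of the two partners.

We begin with the frontier orbitals. For the first molecule, the calculation places the HOMO of partner A at -6.5 eV at B3LYP-D3(BJ)/def2-SVP and the LUMO of partner A at 0.4 eV at B3LYP-D3(BJ)/def2-SVP. Its partner has the HOMO of partner B at -7.1 eV at B3LYP-D3(BJ)/def2-SVP and the LUMO of partner B at -0.6 eV at B3LYP-D3(BJ)/def2-SVP. Which pairing of a filled orbital with an empty one lies closer? The gap from the HOMO of partner B to the LUMO of partner A at B3LYP-D3(BJ)/def2-SVP, 7.5 eV, is larger than the gap from the HOMO of partner A to the LUMO of partner B at B3LYP-D3(BJ)/def2-SVP, 5.9 eV.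

Now we draw the step itself: `C1CC1[C:8]#[N+:6][O-:1].C[C:5](C)=[N:9]CC#N>>C[C:5]1(C)[O:1][N:6]=[C:8](C2CC2)[N:9]1CC#N`. The step drawn here, read from left to right, is a 1,3-dipolar cycloaddition of a nitrile oxide to an imine.

Let us read the bonds off the drawing. C8-N9 forms and O1-C5 forms, and these two new bonds close a ring of five atoms. C8-N6 drops to a double bond, and N9-C5 drops to a single bond. C8 bears a cyclopropyl ring, C5 bears two methyl groups, and N9 bears a methylene group with a cyano group on it. That leaves us with several open questions. How far have the new bonds come at the saddle point? Which partner gives electrons? What does it cost to bend each partner into shape?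

We take the geometry next. The optimised saddle point, with a single imaginary frequency of 363i cm-1, has 2.07 Å for C8-N9 and 2.32 Å for O1-C5 at the transition state. For comparison, the calculation has C8-N9 at 1.39 Å at the product end of the path and O1-C5 at 1.44 Å. To count progress we need one more convention: bond orders are Wiberg bond orders in the IAO basis and charges are IAO charges, at B3LYP-D3(BJ)/def2-SVP. On that scale, the bond order of C8-N9 at the transition state, 0.31, is larger than that of O1-C5, 0.19, and the two forming bonds have made 25% of their change in bond order on average at the transition state. How evenly is the change shared between them? The calculation has a synchronicity of 0.84 at the transition state. Along the reaction coordinate, the path runs in one stage, and the saddle point is early.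

What about the electrons? Here partner B has given up 0.05 e of charge at the transition state, and partner A has taken up 0.05 e of charge at the transition state.

And the cost of bending? We find that the electronic distortion energy of partner A at B3LYP-D3(BJ)/def2-SVP in the gas phase, 20.6 kcal/mol, is larger than that of partner B, 3.3 kcal/mol. Opposite that stands an electronic interaction energy of -19.1 kcal/mol between the two distorted partners at the transition state at B3LYP-D3(BJ)/def2-SVP in the gas phase.

How high is the climb? The calculation gives a barrier of 19.5 kcal/mol at PBE0-D3(BJ)/def2-TZVP//B3LYP-D3(BJ)/def2-SVP in the gas phase, in free energy (harmonic, 1 atm), above the complex of the two partners.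

Where does the step end? Past the saddle point comes a -29.4 kcal/mol reaction energy at PBE0-D3(BJ)/def2-TZVP//B3LYP-D3(BJ)/def2-SVP in the gas phase, in free energy (harmonic, 1 atm), between the minima at the two ends of the path.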